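`C[C@@H:2]1[CH:1]=[C:4](c2ccc(F)cc2)[CH2:3][C:6]1=[O:9]`

C2-C6 and C3-C6 break, and C2-C1 and C4-C3 each rise to a double bond, in the reaction as drawn, `C[C@@H:2]1[CH:1]=[C:4](c2ccc(F)cc2)[CH2:3][C:6]1=[O:9]>>C/[CH:2]=[CH:1]/[C:4](c1ccc(F)cc1)=[CH2:3].[C-:6]#[O+:9]`.

The step drawn here, read from left to right, is a cheletropic loss of carbon monoxide from a cyclic ketone to a diene.

The reactant `C[C@@H:2]1[CH:1]=[C:4](c2ccc(F)cc2)[CH2:3][C:6]1=[O:9]` is a five-membered ring made of C2, C1, C4, C3 and C6, and its ketone group is C6 with O9. C6 and O9 leave as one molecule, `[C-:6]#[O+:9]`, which is carbon monoxide: C6-O9 is drawn there as a triple bond, with a formal negative charge on C6 and a formal positive charge on O9. The other molecule of the product side, `[CH2:3]=[C:4](/[CH:1]=[CH:2]/C)c1ccc(F)cc1`, is an open-chain diene holding the four carbons C3, C4, C1 and C2 in a row. The ring double bond of the reactant lies at C1-C4, which drops to a single bond and becomes the link between the two double bonds of the diene. C2 is a stereocentre in the reactant, bearing a methyl group and one hydrogen beside its bond to C6; on the product side it is an alkene carbon, and the stereocentre is gone. The new double bond at C2-C1 is drawn trans, with the methyl group on C2 opposite C4. C3 is a ring methylene in the reactant and the terminal methylene of the diene. C4 bears the para-fluorophenyl group, which stands on an inner carbon of the diene.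

Each reaction energy is the difference between the separate, relaxed molecules of the two sides: what the product side has, less what the reactant side has; the geometries, the harmonic frequencies and the energies all come from one level, B3LYP-D3(BJ)/def2-SVP in the gas phase; throughout this class one molecule becomes two; free energies are for ideal gases at 298.15 K, each species at 1 atm. This step has an electronic reaction energy of 30.2 kcal/mol; in free energy it stands at 15.3 kcal/mol: a correction of -14.9 kcal/mol. By itself the entropy term is -12.2 kcal/mol: each of the two products has translation and rotation of its own, where the one reactant had a single share; the rest of the correction, -2.7 kcal/mol, is zero-point energy and thermal enthalpy. Whatever the class, over 8,144 computed steps in which one molecule becomes two, the largest with 24 non-hydrogen atoms, -15.1 kcal/mol is the median correction, and from -17.1 kcal/mol to -13.3 kcal/mol lie four in five; without a class to go by, the estimate is the electronic reaction energy less 15.1 kcal/mol, give or take 2.0 kcal/mol. That margin comes from the steps counted, most of which lose a small molecule, and does not hold for every class: many steps that split a molecule take off about 18 kcal/mol. -14.8 kcal/mol is the median correction of 454 counted steps of this one class; four in five of them lie from -15.3 kcal/mol to -14.1 kcal/mol; this step's own correction lies inside that range. The finer rule puts the reaction energy in free energy of a further step of the class at its electronic reaction energy less 14.8 kcal/mol, margin 0.7 kcal/mol, that range's farthest reach from its median; the margins told here describe the correction's spread, not the reaction energy's accuracy. For this step the count of molecules alone leads to 15.1 kcal/mol, the calculation to 15.3 kcal/mol: a gap of 0.2 kcal/mol, inside the count's margin of 2.0 kcal/mol. The class's rule yields 30.2 kcal/mol less 14.8 kcal/mol, that is 15.4 kcal/mol, and leaves 0.1 kcal/mol to the computed 15.3 kcal/mol: inside the class's margin of 0.7 kcal/mol; the nearer estimate is the class's. With the geometries unchanged, a better level, ωB97M-V/def2-TZVP, gives this step an electronic reaction energy of +24.8 kcal/mol.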